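The forecaster thought first of an acetyl group changing seats, from oxygen to carbon. The reactant is `C=C(OC(C)=O)C(N)=O` and the product is `CC(=O)CC(=O)C(N)=O`; with the reacting atoms labelled, the step is `C[C:2](=O)[O:1][C:3](C(N)=O)=[CH2:8]>>C[C:2](=O)[CH2:8][C:3](C(N)=O)=[O:1]`. Reading the drawn structures side by side, C8-C2 forms and C2-O1 breaks. C3-O1 rises to a double bond, and C8-C3 drops to a single bond. The four reacting atoms O1, C3, C8 and C2 make up a ring of four atoms at the transition state.

The forecaster pictured the double bond of the reactant attacking C2 while the ester carbon-oxygen bond stretched. It reasoned that the amide group on C3 would pull electron density out of that double bond, and that C8 would therefore be a poorer nucleophile. The forecaster judged the methyl group on C2 to be a spectator. A four-membered ring at the saddle point should, in the forecaster's view, cost a good deal of energy, and it expected a barrier of the kind that uncatalysed acyl shifts of this sort carry. On the geometry, the forecaster expected the breaking bond to be stretched beyond its ester value but not severed, and it expected the new carbon-carbon bond to be long still. The forecaster reasoned that a small ring would force both partial bonds to be developed, so it guessed a central transition state.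

The energies are electronic energies at B3LYP-D3/TZVP in the gas phase, each side as the set optimised it: the energies and the saddle point come from the RGD1 data set, which assigned the saddle point to this reaction with a trained classifier and reports no path followed from it at a DFT level. Ours are the bond orders (Wiberg, IAO basis) and the IAO charges, at B3LYP-D3(BJ)/def2-SVP on the set's geometries.

Geometry comes next. The saddle point of the calculation shows 2.15 Å for C8-C2 and 1.91 Å for C2-O1 at the transition state. The bond orders that go with these distances are a C8-C2 bond order of 0.36 and a C2-O1 bond order of 0.38. The two bonds on the other side of the ring carry a C3-O1 bond order of 1.40 and a C8-C3 bond order of 1.37. On how far each of the two main bonds has come: C8-C2 has made 37% of its change in bond order, and C2-O1 has made 62% of its change in bond order. On their mean: the two forming and breaking bonds have made 50% of their change in bond order on average. The calculation also gives a synchronicity of 0.74 at the transition state. The charges at the migrating carbon and its two neighbours in the ring are 0.48 e on C2 at the transition state, -0.45 e on O1 and -0.44 e on C8.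

Now the energies. The calculation gives a barrier above the reactant that comes to 43.8 kcal/mol. For the step as a whole it gives a reaction energy of -5.8 kcal/mol. For the way back it gives a 49.6 kcal/mol reverse barrier above the product.

That leaves the verdicts, item by item. On the new carbon-carbon bond: the blind forecast of 2.10 Å for C8-C2 at the transition state was 0.05 Å too short, which counts as a hit. On the ester bond: the forecast of 1.95 Å for C2-O1 was 0.04 Å too long, which counts as a hit. On the position of the saddle point: the blind forecast that the transition state would be central holds: the transition state is central. On the height of the climb: the blind forecast of 45.0 kcal/mol for the barrier was 1.2 kcal/mol too high, which counts as a hit.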